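How high is the barrier of this step? I turn to the drawing.

`[CoH:1]<-1(<-[P:4](c2ccccc2)(c2ccccc2)c2ccccc2)(<-[CH:3](=[CH2:5]1)COc1c(C(=O)c2cccnc2)cc(cc1)C)(<-[C-]#[O+])<-[C-:6]#[O+]>>[Co:1](<-[P:4](c1ccccc1)(c1ccccc1)c1ccccc1)(<-[C-:6]#[O+])([C@@H:3](COc1ccc(C)cc1C(=O)c1cccnc1)[CH3:5])<-[C-]#[O+]`

I see a cobalt hydride, with an alkene held side-on through C3 and C5. The step is a hydride shift from cobalt to the end carbon of a bound alkene. At the start Co1 carries triphenylphosphine and two carbon monoxide ligands. The phosphine at P4 carries phenyl rings, and C6 belongs to a carbonyl ligand. C3 carries an aryloxymethyl arm. Its ring bears a methyl group and a ketone, and that ketone leads on to a pyridine ring. I read the end of the step too. Co1 now holds an alkyl through C3, and C5 has become a methyl group. This is one step of the cycle, from a complex taken as already formed. No other reactive group of the molecule was tested. The origin of both energies and geometries is the neural network potential OrbMol v2; OrbMol v2 imitates ωB97M-V/def2-TZVPD, and a small network taught at that level on like steps corrected geometries and energies alike. The complex was taken as a singlet throughout.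

The forecaster was given the drawing, the kind of step, the method and a note on the starting form, but no number. The forecaster read the start as a crowded, electron-saturated cobalt hydride, with the alkene lying out of line with Co1-H1. It reasoned that the alkene must first turn about its axis to bring C5 up to H1, at a cost in the pocket shared with the bulky phosphine. It judged that the carbonyls withdraw electron density and let the hydride move readily, while holding the alkene only moderately. It expected the shift to leave a secondary alkyl on C3, whose long arm crowds the phosphine, on an electron-deficient metal that an agostic contact from the new methyl group repays only in part. It doubted that the ether oxygen, the remote carbonyl or the pyridine would give much help, as any such donation seemed strained or entropically unrewarded. From this it concluded that the step runs slightly uphill, and that the turn and the branching lift an otherwise easy migration. It pictured a tight, slightly late saddle point, with H1 still near cobalt and already well on its way to C5.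

Now I hold that forecast against the calculation. Energy comes first. Gas-phase electronic energy is meant, counted from the starting minimum. The answer to my question is a 9.9 kcal/mol barrier. One initial conformer lies behind the barrier. For the barrier the guess stood at 12.0 kcal/mol, 2.1 kcal/mol too high. The step ends 2.0 kcal/mol below its start. For end minus start the forecast was 4.0 kcal/mol, 6.0 kcal/mol too high. The product form faces a barrier of 11.9 kcal/mol for the way back. Zero-point energy is left out of the electronic energies, and a hydrogen moves in this step. Forms with the ligands rearranged were not computed.

Now the geometry. C5-H1 forms, and Co1-H1 and Co1-C5 pass into an agostic contact. At the start the alkene lies across the line from Co1 to H1, and at the transition state it is still partly turned. I follow the moving hydrogen. Co1-H1 goes from 1.47 Å through 1.48 Å at the transition state to 1.74 Å. For Co1-H1 in the transition state the guess came to 1.56 Å, 0.08 Å too long. Then I look at its new partner. C5-H1 moves from 1.68 Å at the saddle point to 1.17 Å in the product form. The guess for C5-H1 at the transition state, 1.62 Å, ended up 0.06 Å too short. At the saddle point the angle Co1-H1-C5 comes to 82°. Next come the metal and the old alkene. Co1-C5 runs from 2.06 Å through 2.08 Å at the transition state to 2.19 Å. C3-C5 runs from 1.39 Å in the reactant form to 1.41 Å at the saddle point and to 1.50 Å in the product form. Co1-C3 goes from 2.05 Å in the transition structure to 1.95 Å in the product form. I finish with the ligands that stay on. In the reactant form Co1-C6 is 1.81 Å, at the saddle point 1.77 Å, in the product form 1.75 Å. At the saddle point Co1-P4 reads 2.20 Å; it is 2.17 Å in the reactant form and 2.21 Å in the product form. At the start P4 stands beside H1 on Co1, and at the end it still stands beside H1. The drawing leaves it out, but at the end H1 and C5 are still held by Co1, an agostic contact. The drawing fixed which carbon ends on cobalt, and the calculation did not choose it.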